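What do people mean by "the barrier" of this step, and how high is it?

Let us begin with the drawing, `C[Si](C)(C)O[C:7]1=[C:5](F)[C:8](=[O:10])[C:4](=[O:9])[O:6]1>>C[Si](C)(C)O[C:7]([C:5](F)=[C:8]=[O:10])=[O:6].[C-:4]#[O+:9]`. On the left stands a five-membered ring of C7, C5, C8, C4 and O6. C4 carries the carbonyl oxygen O9 and is bonded to the ring oxygen O6 and to C8. C8 carries a second carbonyl oxygen, O10. C5, next to C8, bears the fluorine, and C7 bears the trimethylsilyloxy group. The bonds that break are O6-C4 and C4-C8, both at C4, and C4 leaves with O9 as the small molecule on the right. O6-C7 rises to a double bond, C8-C5 rises to a double bond, C4-O9 rises to a triple bond, and C5-C7 drops to a single bond. The step drawn here, read from left to right, is a loss of carbon monoxide from a furan-2,3-dione to an alpha-oxoketene.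

Now the open questions. How high is the saddle point between the two sides? From which point is its height counted? How far does the number move with the level of theory, and with the medium?

For the energies we need a convention: the level is ωB97M-V/def2-TZVP//B3LYP-D3(BJ)/def2-SVP in the gas phase, the energies are given in electronic energy and a barrier is counted from the reactant at its lowest located minimum, unless something else is named. On that footing the calculation finds a 22.1 kcal/mol barrier at ωB97M-V/def2-TZVP//B3LYP-D3(BJ)/def2-SVP in the gas phase, in electronic energy, above the reactant at its lowest located minimum.

The minimum at the reactant end of the path is a starting point of its own. Counted from there, the same saddle point has a 22.0 kcal/mol barrier at ωB97M-V/def2-TZVP//B3LYP-D3(BJ)/def2-SVP in the gas phase, in electronic energy, above the minimum at the reactant end of the path.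

Next, keep the structures and vary the level. In the calculation, one set of structures, the saddle point and the minima on both sides as optimised at B3LYP-D3(BJ)/def2-SVP, gives a barrier in electronic energy above the reactant at its lowest located minimum in the gas phase of 23.7 kcal/mol at B3LYP-D3(BJ)/def2-SVP, 22.1 kcal/mol at B3LYP/6-31G(d), 23.2 kcal/mol at M06-2X/def2-TZVP, 28.1 kcal/mol at ωB97X-D/def2-SVP and 22.1 kcal/mol at ωB97M-V/def2-TZVP. Now take each level against the one that produced the geometries. For the first comparison, in electronic energy in the gas phase, the change from B3LYP-D3(BJ)/def2-SVP to B3LYP/6-31G(d)//B3LYP-D3(BJ)/def2-SVP lowers the barrier, counted from the reactant at its lowest located minimum, by 1.6 kcal/mol. For the second, in electronic energy in the gas phase, the change from B3LYP-D3(BJ)/def2-SVP to M06-2X/def2-TZVP//B3LYP-D3(BJ)/def2-SVP moves the barrier, counted from the reactant at its lowest located minimum, by 0.5 kcal/mol: the two values count as about the same. For the third, in electronic energy in the gas phase, the change from B3LYP-D3(BJ)/def2-SVP to ωB97X-D/def2-SVP//B3LYP-D3(BJ)/def2-SVP raises the barrier, counted from the reactant at its lowest located minimum, by 4.4 kcal/mol.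

The final setting to vary is the medium around the molecule. With the first solvent, the barrier, counted from the reactant at its lowest located minimum, rises by 2.1 kcal/mol on the way from the gas phase into a conductor-like polarizable continuum model of toluene, at B3LYP-D3(BJ)/def2-SVP, in electronic energy. With its second model, the barrier, counted from the reactant at its lowest located minimum, rises by 3.3 kcal/mol on the way from the gas phase into the SMD (solvation model based on density) continuum model of toluene, at B3LYP-D3(BJ)/def2-SVP, in electronic energy. With the other solvent, the barrier, counted from the reactant at its lowest located minimum, rises by 4.0 kcal/mol on the way from the gas phase into a conductor-like polarizable continuum model of acetonitrile, at B3LYP-D3(BJ)/def2-SVP, in electronic energy. With that solvent's second model, the barrier, counted from the reactant at its lowest located minimum, rises by 5.2 kcal/mol on the way from the gas phase into the SMD (solvation model based on density) continuum model of acetonitrile, at B3LYP-D3(BJ)/def2-SVP, in electronic energy.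

Where does the step lead? The step has a 9.0 kcal/mol reaction energy at ωB97M-V/def2-TZVP//B3LYP-D3(BJ)/def2-SVP in the gas phase, in electronic energy, between the minima at the two ends of the path. The same path has a 15.3 kcal/mol reaction energy at B3LYP-D3(BJ)/def2-SVP in the gas phase, in electronic energy, between the minima at the two ends of the path.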